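`[CH:2]#[CH:5].CC[S:9][OH:4]>>CC[S@:9]([CH:5]=[CH2:2])=[O:4]`

`[CH:2]#[CH:5].c1cncc([S:9][OH:4])c1>>c1cncc([S@:9]([CH:5]=[CH2:2])=[O:4])c1`

The two reactions shown share their class: either one, taken from left to right as drawn, is a syn addition of a sulfenic acid to an alkyne over five centres, giving the vinyl sulfoxide.

The single change between the two structures is the group on S9: an ethyl group in the ethyl member, a 3-pyridyl group in the 3-pyridyl member. On the left-hand side of each reaction stand two separate molecules: the alkyne, ethyne, with its carbons C2 and C5, and a sulfenic acid, in which S9 carries O4 and O4 carries H4. On the right-hand side stands one molecule, a vinyl sulfoxide, in which S9 carries a vinyl group through C5 and O4 is drawn doubly bonded to S9. In both reactions, C2-H4 and C5-S9 are new bonds on the right-hand side, and O4-H4 is gone. C2-C5 is drawn triple on the left-hand side and double on the right-hand side. The changed group is bound directly to S9 on both sides, so it sits on an atom whose bonds change. In the ethyl member a methylene carbon is the point of attachment, with the methyl carbon one atom further off. In the 3-pyridyl member a ring carbon is the point of attachment, and the ring nitrogen stands further off, with one ring carbon between it and that point.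

One definition serves both members: right-hand side less left-hand side, taken between the separate, relaxed molecules of the two sides; the same structures, those optimised at B3LYP-D3(BJ)/def2-SVP, are used at both levels; which member has the lower, that is the more negative, reaction energy is said only for differences above 1.0 kcal/mol; gas phase and electronic energy are common to the four reaction energies.

The ethyl member has a reaction energy of -28.8 kcal/mol at B3LYP-D3(BJ)/def2-SVP, the 3-pyridyl member one of -25.9 kcal/mol, so that the ethyl member lies 2.9 kcal/mol lower.

For the reaction energy at ωB97M-V/def2-TZVP the calculation returns -32.7 kcal/mol for the ethyl member and -30.6 kcal/mol for the 3-pyridyl member: the ethyl member is lower in reaction energy by 2.1 kcal/mol.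

The difference, the 3-pyridyl member's reaction energy less the ethyl member's, is itself a reaction energy: that of a formal exchange, the 3-pyridyl member's reaction run forwards and the ethyl member's run backwards.

From B3LYP-D3(BJ)/def2-SVP to ωB97M-V/def2-TZVP, -3.9 kcal/mol is the shift of the ethyl member's reaction energy and -4.7 kcal/mol that of the 3-pyridyl member's; the difference between the two changes by 0.8 kcal/mol, from +2.9 kcal/mol to +2.1 kcal/mol.

In this class, where 279 pairs of 200 reactions are counted, a reaction energy shifts by 4.4 kcal/mol in the median, a difference by 0.6 kcal/mol (sizes only); eight in ten differences change by 1.4 kcal/mol at most; a lower member can be named at B3LYP-D3(BJ)/def2-SVP in 191 pairs: at ωB97M-V/def2-TZVP the same member is lower in 159, the other in none, and the call is too close in 32; this pair was itself counted for the class.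

Looking ahead to the next pair of this class, no correction is applied: the difference at B3LYP-D3(BJ)/def2-SVP is taken over at ωB97M-V/def2-TZVP, and eight times out of ten that misses by 1.4 kcal/mol or less; in 159 of the 191 ranked pairs the lower member stays the same; single reaction energies are shifted at least twice as much, 4.4 kcal/mol against 0.6 kcal/mol in the median; the counts compare one setting with the other and give no verdict on either level.

This pair's own difference changes by 0.8 kcal/mol between the two settings, within the rule's 1.4 kcal/mol; at B3LYP-D3(BJ)/def2-SVP as at ωB97M-V/def2-TZVP, the lower reaction energy belongs to the ethyl member.

How often such an estimate holds was counted on some computed cases of the class; for further cases it may hold less often.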